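Bonds to make and break in `C[C:9]1([CH2:1]O)N[CH:2]1[C:4](O)=[CH2:5]>>C/[C:9](N/[CH:2]=[C:4](/O)[CH3:5])=[CH:1]/O`: C5-H1 forms, C1-H1 breaks and C9-C2 breaks. In this step a carbon-hydrogen bond forms, a carbon-carbon bond breaks, a carbon-hydrogen bond breaks, two carbon-carbon single bonds become double bonds and a carbon-carbon double bond becomes a single bond; the steps of its class, steps that start from one molecule, taken from two public data sets and computed anew, all share this pattern of bonds between the same elements. Of a structure only the changing bonds, and which of them have an atom in common, decide on membership; 10 non-hydrogen atoms is the largest member's size.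

The reactant is an aziridine: a three-membered ring of C9, C2 and a nitrogen that bears one hydrogen. C9 carries a methyl group and C1, a hydroxymethyl carbon, and H1 is one of the two hydrogens on C1. C2 carries one hydrogen and C4. C4 is an enol carbon, with a hydroxyl group and a double bond to the methylene end C5. H1 has to pass from C1 to C5. At the saddle point the reacting atoms H1, C1, C9, C2, C4 and C5 form a ring of six atoms. Loss of C9-C2 opens the aziridine, and the product is an open chain with the nitrogen linking C9 and C2. C9-C1 is a new double bond, with C1 now bearing its hydroxyl group and one hydrogen, and C9 its methyl group. C4-C2 is the other new double bond, and C5 is now a methyl group on C4.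

Electronic energies in the gas phase, barriers from the minimum at the reactant end of the path; both levels on geometries from B3LYP-D3(BJ)/def2-SVP. Between M06-2X/def2-TZVP and ωB97M-V/def2-TZVP this step's barrier moves by +0.2 kcal/mol: from 45.7 kcal/mol to 45.9 kcal/mol. The class's own record, 50 steps computed alike: a median move of +1.3 kcal/mol, eight of ten from -0.1 kcal/mol to +2.0 kcal/mol: this step lies inside that span. The allowance, 1.4 kcal/mol, is larger than the class's median move, +1.3 kcal/mol: on a next step of this class computed alike expect the barrier at ωB97M-V/def2-TZVP within 1.4 kcal/mol of the barrier at M06-2X/def2-TZVP with the median added, as in eight of ten or more of these steps; on a single step the median may bring the sum nearer or take it further off. With nothing added this step's barriers at M06-2X/def2-TZVP and at ωB97M-V/def2-TZVP lie 0.2 kcal/mol apart; the sum with the median, 47.0 kcal/mol, is 1.1 kcal/mol off, within the allowance; for this one step adding the median widens the miss. This step belongs to the 50 steps counted.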